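Here is the step as drawn: `C[CH:8]=[CH2:7].C[N:6]([CH:3]=O)[CH2:2]N>>C/[N:6]=[CH:2]\N.C[CH:8]([CH:3]=O)[CH3:7]`. I start with the groups. C8 carries a methyl group and is double-bonded to the methylene end C7. In the other molecule, N6 carries three things: a methyl group, the formyl carbon C3, and C2. C2 in turn bears an amino group and the hydrogen H2.

Now the changes. C7-H2 forms. C8-C3 forms. H2-C2 breaks. C3-N6 breaks. So the hydrogen passes from C2 to C7, and the formyl group passes from N6 to C8. C2-N6 rises to a double bond. C8-C7 drops to a single bond. One product keeps the amino group on C2. In the other, C8 bears the formyl group and two methyl groups, and C7 is now one of those methyl groups.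

At the saddle point the reacting atoms form a ring of six atoms: C2, N6, C3, C8, C7 and H2. The saddle point and the minima on both sides were optimised at B3LYP-D3(BJ)/def2-SVP. Every other level here is a single point on those geometries.

I have three questions. How high is this saddle point? How far does its height differ from level to level? What energy lies between the two sides? What follows is electronic energy at B3LYP-D3(BJ)/def2-SVP in the gas phase wherever nothing else is named, with each barrier counted from the separated molecules.

I take the shifts one level at a time, beginning with the level that keeps the basis set. Going from B3LYP-D3(BJ)/def2-SVP to B3LYP/def2-SVP//B3LYP-D3(BJ)/def2-SVP, in electronic energy in the gas phase, raises the barrier, counted from the separated molecules, by 8.0 kcal/mol. Next comes a level with another functional and another basis set. Going from B3LYP-D3(BJ)/def2-SVP to M06-2X/def2-TZVP//B3LYP-D3(BJ)/def2-SVP, in electronic energy in the gas phase, raises the barrier, counted from the separated molecules, by 8.5 kcal/mol. I keep that basis set and change the functional once again. Going from B3LYP-D3(BJ)/def2-SVP to ωB97M-V/def2-TZVP//B3LYP-D3(BJ)/def2-SVP, in electronic energy in the gas phase, raises the barrier, counted from the separated molecules, by 10.9 kcal/mol.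

Now I can answer the question of height, with the geometry's own level at the head and the others in the order I just used. The barrier in electronic energy above the separated molecules in the gas phase, always with the saddle point and the minima on both sides as optimised at B3LYP-D3(BJ)/def2-SVP, comes to 42.7 kcal/mol at B3LYP-D3(BJ)/def2-SVP, 50.8 kcal/mol at B3LYP/def2-SVP, 51.2 kcal/mol at M06-2X/def2-TZVP and 53.6 kcal/mol at ωB97M-V/def2-TZVP.

What remains is the energy between the two sides. The step carries a 1.8 kcal/mol reaction energy in electronic energy between the separate, relaxed molecules of the two sides at B3LYP-D3(BJ)/def2-SVP in the gas phase. Next comes a 1.7 kcal/mol reaction energy in electronic energy between the separate, relaxed molecules of the two sides at B3LYP/def2-SVP//B3LYP-D3(BJ)/def2-SVP in the gas phase. Then I have a 1.2 kcal/mol reaction energy in electronic energy between the separate, relaxed molecules of the two sides at M06-2X/def2-TZVP//B3LYP-D3(BJ)/def2-SVP in the gas phase. I close with a 0.2 kcal/mol reaction energy in electronic energy between the separate, relaxed molecules of the two sides at ωB97M-V/def2-TZVP//B3LYP-D3(BJ)/def2-SVP in the gas phase.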